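The bonds to be made and broken are read off the reaction as drawn, `FC(F)[C:5]#[N+:1][S-:3].C[C:6](C)=[N:2]CC#N>>C[C:6]1(C)[S:3][N:1]=[C:5](C(F)F)[N:2]1CC#N`. As drawn, from left to right, this step is a 1,3-dipolar cycloaddition of a nitrile sulfide to an imine. On the left stand two separate molecules. The first, `FC(F)[C:5]#[N+:1][S-:3]`, is built on the C5-N1 triple bond, with a difluoromethyl group on C5, a formal positive charge on N1 and a formal negative charge on S3. The second, `C[C:6](C)=[N:2]CC#N`, is the imine, whose N2-C6 double bond carries two methyl groups on C6 and a cyanomethyl group on N2. On the right stands one molecule, `C[C:6]1(C)[S:3][N:1]=[C:5](C(F)F)[N:2]1CC#N`, a five-membered ring of one sulfur, two nitrogen and two carbon atoms. The nitrile sulfide brings three of these ring atoms, C5, N1 and S3, and the imine brings two, N2 and C6. The new bond C5-N2 joins the carbon of the nitrile sulfide to the imine nitrogen, and the new bond S3-C6 joins its sulfur to the imine carbon. No bond is broken outright: C5-N1 drops to a double bond and N2-C6 drops to a single bond. The formal charges on N1 and S3 are absent from the product as drawn. In this class two molecules become one; the two reaction energies told here are taken between the separate, relaxed molecules of the two sides, as the product side's energy less the reactant side's; the level is B3LYP-D3(BJ)/def2-SVP in the gas phase, for geometries and harmonic frequencies too; each species counts as an ideal gas at 1 atm, 298.15 K. This step's reaction energy is -49.7 kcal/mol in electronic energy and -30.7 kcal/mol in free energy: a correction of +19.0 kcal/mol. The entropy term alone comes to +16.3 kcal/mol: the product is one molecule where two moved and turned freely, and that motion is now vibration; beside the entropy term stands +2.7 kcal/mol of zero-point energy and thermal enthalpy. Over 22,021 computed steps of every class in which two molecules become one (up to 28 non-hydrogen atoms), the corrections have their median at +18.1 kcal/mol; +16.1 kcal/mol to +19.7 kcal/mol holds four in five; a step of an unknown class can go by this: add 18.1 kcal/mol to its electronic reaction energy, give or take 2.0 kcal/mol. The margin is too narrow for some kinds of joining, though, whose correction is only about 15 kcal/mol. In this one class 69 steps are counted: median correction +17.5 kcal/mol, four fifths of them between +15.9 kcal/mol and +18.8 kcal/mol; the step told here stands over that range. To estimate the reaction energy in free energy of a further step of this class, add 17.5 kcal/mol to its electronic reaction energy and allow 1.6 kcal/mol, as far as that range reaches from the median; what the margin covers is the correction's spread, not the error of a reaction energy. For this step the coarser estimate is -31.6 kcal/mol, the computed value -30.7 kcal/mol: 0.9 kcal/mol away, inside the coarser rule's margin of 2.0 kcal/mol. With the class's median instead, -49.7 kcal/mol plus 17.5 kcal/mol makes -32.2 kcal/mol, 1.5 kcal/mol away from the computed -30.7 kcal/mol, inside the class's margin of 1.6 kcal/mol; of the two the rule by the count of molecules lands nearer; a step beyond the end of the class's range that lies nearer the median can still lie inside the class's margin, which is that range's longer side.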